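The bonds to be made and broken in `COc1ccccc1[N:3]=[C:2]=[N:1]C.[O:7]=[CH:8][OH:4]>>COc1ccccc1[NH:3]/[C:2](=[N:1]/C)[O:7][CH:8]=[O:4]` are N3-H4, C2-O7 and O4-H4.

The step drawn here, read from left to right, is an addition of a carboxylic acid to a carbodiimide over a ring of six, giving the O-acylisourea.

What are the two molecules on the reactant side? One is the carbodiimide `C[N:1]=[C:2]=[N:3]c1ccccc1OC`, in which C2 carries double bonds to N1 and to N3. A methyl group sits on N1. An aromatic ring sits on N3, with a methoxy group ortho to the ring carbon bound to N3. The other molecule is formic acid, `[O:7]=[CH:8][OH:4]`, in which C8 carries the carbonyl oxygen O7 and the hydroxyl oxygen O4, and H4 sits on O4.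

What stands on the product side? There is one molecule, `C/N=C(/Nc1ccccc1OC)OC=O`, and it holds every atom of both reactants.

Which bonds are new there? C2-O7 forms, joining the carbonyl oxygen of the acid to the carbon of the carbodiimide. N3-H4 forms as well, placing the acidic hydrogen on the nitrogen that bears the aromatic ring.

Which bond is gone? O4-H4 breaks, and O4 carries no hydrogen on the product side.

What becomes of the double bonds at the reacting atoms? N3-C2 drops to a single bond. O7-C8 drops to a single bond, leaving O7 as the bridge between C2 and C8. C8-O4 rises to a double bond, and O4 is now the carbonyl oxygen of a formyl group.

The level is B3LYP-D3(BJ)/def2-SVP in the gas phase, for geometries and harmonic frequencies too; the class is one in which two molecules become one; for both reaction energies the reactant side's energy is taken off the product side's: a difference between the separate, relaxed molecules of the two sides; each species counts as an ideal gas at 1 atm, 298.15 K; what is called the entropy term is minus the temperature times the change of entropy: plus where entropy is lost, minus where it is gained.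

The correction of this step is +15.3 kcal/mol: its reaction energy is -19.2 kcal/mol in electronic energy and -3.9 kcal/mol in free energy.

+13.2 kcal/mol is the entropy term by itself: two freely moving molecules have become one, which trades translation and rotation for vibration; beside the entropy term stands +2.1 kcal/mol of zero-point energy and thermal enthalpy.

Leaving the class aside and counting all 30,148 computed steps in which two molecules become one, none larger than 28 non-hydrogen atoms, +18.1 kcal/mol is the median correction, and from +16.0 kcal/mol to +19.8 kcal/mol lie four in five; for a step whose class is not counted, that gives the rule by the count of molecules: electronic reaction energy plus 18.1 kcal/mol, margin 2.1 kcal/mol. The margin is too narrow for some kinds of joining, though, whose correction is only about 15 kcal/mol.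

In this class by itself 71 steps are counted: a median correction of +15.3 kcal/mol, with four in five from +14.6 kcal/mol to +16.4 kcal/mol; this step's own correction lies inside that range.

The class's own rule puts the reaction energy in free energy of a further step of the class at its electronic reaction energy plus 15.3 kcal/mol, margin 1.1 kcal/mol, and at least four in five of the counted corrections lie that near the median; it is the correction's spread that the margin measures: how accurate the reaction energy is at this level is another matter.

On this step, by the count of molecules alone, -19.2 kcal/mol plus 18.1 kcal/mol gives -1.1 kcal/mol, which lies 2.8 kcal/mol from the computed -3.9 kcal/mol: outside the count's margin of 2.1 kcal/mol.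

The class's rule on this step: -19.2 kcal/mol plus 15.3 kcal/mol gives -3.9 kcal/mol, which is the computed value to the tenth; on this step the class's rule is the closer of the two.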